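`C1CC1[NH2+:9][BH3-:1].C[N:5]=[CH2:6]`

A three-membered carbon ring sits on N9 of the amine borane, and N9 also carries two hydrogens, H9 among them, beside its bond to B1; a methyl group sits on N5 of the imine, and C6 at the other end of the double bond is a methylene end: `C1CC1[NH2+:9][BH3-:1].C[N:5]=[CH2:6]>>C1CC1[NH:9][BH2:1].C[NH:5][CH3:6]`. The step drawn here, read from left to right, is a transfer of two hydrogens from an amine borane to an imine. As drawn, N9 bears the formal plus charge and B1 the formal minus charge, and B1 holds three hydrogens, H1 among them. H9 passes from N9 to N5: H9-N9 breaks and H9-N5 forms. H1 passes from B1 to C6: B1-H1 breaks and H1-C6 forms. C6-N5 drops to a single bond. On the right, the formal charges are gone, N9 has one hydrogen and B1 two, and the imine has become dimethylamine, with N5 between two methyl groups. The barriers told here are electronic energies, all at B3LYP-D3(BJ)/def2-SVP; barriers are heights above the separated molecules; the geometries are those optimised in the gas phase, and a solvent model enters by single-point energies on them. This step's barrier stands at 4.5 kcal/mol in the gas phase and at 11.7 kcal/mol in a conductor-like polarizable continuum model of acetonitrile; the shift with the change of medium is +7.2 kcal/mol. Across the 117 steps counted in this class, the median shift of the barrier is +9.4 kcal/mol; eight of ten lie between +6.9 kcal/mol and +11.1 kcal/mol; this step is one of the counted; it lies within that span. Where a further step of this class comes in, the estimate of the barrier in the conductor-like model of acetonitrile is the value in the gas phase plus 9.4 kcal/mol, plus or minus 2.5 kcal/mol (so far does the span reach from its median); the margin is as wide as the shift scatters in the class and says nothing of a model's accuracy. For the step at hand, 4.5 kcal/mol plus 9.4 kcal/mol gives 13.9 kcal/mol; the calculation in the conductor-like model of acetonitrile gives 11.7 kcal/mol, and that leaves 2.2 kcal/mol, inside the margin; the barrier in the gas phase, left as it is, lies 7.2 kcal/mol from the value computed in the conductor-like model of acetonitrile. On the same geometries the more reliable ωB97M-V/def2-TZVP gives this step a gas-phase barrier of 12.5 kcal/mol.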